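Which bonds have to be made and broken in `C[B:9](C)[CH2:2]/[CH:6]=[CH:4]/c1cccc(Cl)c1>>C[B:9](C)[C@H:4](c1cccc(Cl)c1)[CH:6]=[CH2:2]`? One bond forms, B9-C4, and one breaks, B9-C2. As drawn, from left to right, this step is a 1,3-borotropic shift of an allylboron compound.

Now look with me at the reactant, and read it from the boron end. B9 is a three-coordinate boron atom. It carries two methyl groups, and its third bond goes to C2, a methylene carbon. C2 is joined to C6 by a single bond, and C6 is joined to C4 by a double bond, drawn trans: you find the methylene group on C6 and the aryl ring on C4 on opposite sides of it. C6 and C4 each bear one hydrogen. The aryl ring is a benzene ring with a chlorine atom meta to its point of attachment at C4. Neither side of the reaction carries a formal charge.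

What happens along the carbon chain? Two further bonds change their order: C2-C6 rises to a double bond, and C6-C4 drops to a single bond. The two methyl groups stay on B9, and the aryl ring stays on C4. The benzene ring is the one ring you see on either side.

And what is new in the product? C4 now bears the boron atom, the aryl ring, one hydrogen and C6, four different substituents, so it is a stereocentre, drawn with one definite configuration. C2 is now a methylene end, double-bonded to C6.

Electronic energies in the gas phase, barriers from the reactant at its lowest located minimum; both levels on geometries from B3LYP-D3(BJ)/def2-SVP. This step's barrier is 16.2 kcal/mol at B3LYP-D3(BJ)/def2-SVP and 17.8 kcal/mol at B3LYP-D3(BJ)/def2-TZVP: it moves by +1.6 kcal/mol. Of its class 131 steps are computed alike: for them that move has a median of +2.1 kcal/mol, and eight of ten lie between +1.6 kcal/mol and +3.0 kcal/mol: this step lies at the lower edge of that span. A next step of this class computed alike: its barrier at B3LYP-D3(BJ)/def2-SVP plus the class's median, give or take 0.9 kcal/mol, is what to expect at B3LYP-D3(BJ)/def2-TZVP: it held in eight of ten or more of these steps. On this step itself 16.2 kcal/mol with the median added gives 18.3 kcal/mol, 0.5 kcal/mol from the 17.8 kcal/mol at B3LYP-D3(BJ)/def2-TZVP: within that allowance; with nothing added the two barriers lie 1.6 kcal/mol apart; this step is itself among the 131 steps counted.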